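Start with the drawn ketone, `C[C@@H:1]1[CH:5]=[C:8](C(F)(F)F)[CH2:4][C:6]1=[O:7]`. It is a five-membered ring with C6 as the carbonyl carbon and O7 on it. C6 has two ring neighbours: C1, which carries a methyl group and one hydrogen, and C4, a methylene. C1 is joined to C5, a ring carbon with one hydrogen, and C5 is double-bonded to C8. C8 carries the trifluoromethyl group and closes the ring through C4. So C5-C8 lies between the two carbons bonded to C6.

The step as drawn: `C[C@@H:1]1[CH:5]=[C:8](C(F)(F)F)[CH2:4][C:6]1=[O:7]>>C/[CH:1]=[CH:5]/[C:8](C(F)(F)F)=[CH2:4].[C-:6]#[O+:7]`. As drawn, from left to right, this step is a cheletropic loss of carbon monoxide from a cyclic ketone to a diene.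

Reading the two sides against each other: C1-C6 breaks and C4-C6 breaks, so C6 leaves the ring with O7 as carbon monoxide. C1-C5 rises to a double bond, C8-C4 rises to a double bond, and C5-C8 drops to a single bond. C6-O7 is drawn double on the left and triple on the right. In the diene, the methyl group stands on the end carbon C1, and the trifluoromethyl group stands on the inner carbon C8, next to the methylene end C4.

What is open? How high is the saddle point that takes this ring apart? How do the two sides compare in energy? And how far do those numbers differ from level to level?

The saddle point and the minima on both sides were optimised at B3LYP-D3(BJ)/def2-SVP in the gas phase; every other level here is a single point on those structures. Energies are given in electronic energy at B3LYP-D3(BJ)/def2-SVP in the gas phase, unless something else is named, and a barrier is counted from the reactant at its lowest located minimum.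

For the ring opening, the calculation gives a barrier of 51.5 kcal/mol in electronic energy above the reactant at its lowest located minimum at B3LYP-D3(BJ)/def2-SVP in the gas phase. The overall step comes with a 28.5 kcal/mol reaction energy in electronic energy between the separate, relaxed molecules of the two sides at B3LYP-D3(BJ)/def2-SVP in the gas phase.

Now the single points, beginning with the two levels that share their basis set with the level of the geometry. For the first of them, the saddle point comes out with a barrier of 58.5 kcal/mol in electronic energy above the reactant at its lowest located minimum at PBE0-D3(BJ)/def2-SVP//B3LYP-D3(BJ)/def2-SVP in the gas phase. The overall step carries a 38.7 kcal/mol reaction energy in electronic energy between the separate, relaxed molecules of the two sides at PBE0-D3(BJ)/def2-SVP//B3LYP-D3(BJ)/def2-SVP in the gas phase. Set against B3LYP-D3(BJ)/def2-SVP, PBE0-D3(BJ)/def2-SVP//B3LYP-D3(BJ)/def2-SVP raises the barrier, counted from the reactant at its lowest located minimum, by 7.0 kcal/mol, both in electronic energy in the gas phase.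

The second single point has a barrier of 60.0 kcal/mol in electronic energy above the reactant at its lowest located minimum at ωB97X-D/def2-SVP//B3LYP-D3(BJ)/def2-SVP in the gas phase. For the two sides of the step, next comes a 33.3 kcal/mol reaction energy in electronic energy between the separate, relaxed molecules of the two sides at ωB97X-D/def2-SVP//B3LYP-D3(BJ)/def2-SVP in the gas phase. Set against B3LYP-D3(BJ)/def2-SVP, ωB97X-D/def2-SVP//B3LYP-D3(BJ)/def2-SVP raises the barrier, counted from the reactant at its lowest located minimum, by 8.5 kcal/mol, both in electronic energy in the gas phase.

Next I keep that functional and change the basis set. The saddle point now comes with a barrier of 56.5 kcal/mol in electronic energy above the reactant at its lowest located minimum at ωB97X-D/6-311+G(d,p)//B3LYP-D3(BJ)/def2-SVP in the gas phase. The overall step shows a 28.3 kcal/mol reaction energy in electronic energy between the separate, relaxed molecules of the two sides at ωB97X-D/6-311+G(d,p)//B3LYP-D3(BJ)/def2-SVP in the gas phase. Set against B3LYP-D3(BJ)/def2-SVP, ωB97X-D/6-311+G(d,p)//B3LYP-D3(BJ)/def2-SVP raises the barrier, counted from the reactant at its lowest located minimum, by 5.0 kcal/mol, both in electronic energy in the gas phase.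

Last on the list is a level that differs from the one before it in both functional and basis set. Its single point yields a barrier of 54.0 kcal/mol in electronic energy above the reactant at its lowest located minimum at ωB97M-V/def2-TZVP//B3LYP-D3(BJ)/def2-SVP in the gas phase. The overall step stands at a 24.2 kcal/mol reaction energy in electronic energy between the separate, relaxed molecules of the two sides at ωB97M-V/def2-TZVP//B3LYP-D3(BJ)/def2-SVP in the gas phase. Set against B3LYP-D3(BJ)/def2-SVP, ωB97M-V/def2-TZVP//B3LYP-D3(BJ)/def2-SVP raises the barrier, counted from the reactant at its lowest located minimum, by 2.5 kcal/mol, both in electronic energy in the gas phase.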